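`O=[C:9]1[C@@H:3]2[C:1](c3ccccc3)=[CH:8][C@H:7]([O:6]1)[CH:11]=[C:2]2CO`

How does the group on C2 change the barrier when these bicyclic compounds give off carbon dioxide, and what else changes with it?

Let us begin with one compound as drawn, the hydroxymethyl member, `O=[C:9]1[C@@H:3]2[C:1](c3ccccc3)=[CH:8][C@H:7]([O:6]1)[CH:11]=[C:2]2CO`. Find the two bridgehead atoms, C3 and C7. C3 carries the carbonyl carbon C9 and C7 carries the ring oxygen O6; C9 and O6 are bonded to each other, so the ester group spans the two bridgeheads. The neighbours of C3 are C1, which bears the phenyl group, and C2, which bears the hydroxymethyl group. The neighbours of C7 are C8 and C11, and each of these carries a hydrogen as its only substituent.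

The reaction as drawn is `O=[C:9]1[C@@H:3]2[C:1](c3ccccc3)=[CH:8][C@H:7]([O:6]1)[CH:11]=[C:2]2CO>>O=[C:9]=[O:6].OC[c:2]1[cH:3][c:1](-c2ccccc2)[cH:8][cH:7][cH:11]1`. Two bonds break, C3-C9 and C7-O6. Carbon dioxide leaves, made up of C9, O6 and the carbonyl oxygen, and what stays behind is a benzene ring with the phenyl group on C1 and the varied group on C2.

The other three members undergo the same change, and their atoms carry the same labels: `CO[C:2]1=[CH:11][C@@H:7]2[CH:8]=[C:1](c3ccccc3)[C@H:3]1[C:9](=O)[O:6]2`, the methoxy member; `C[C:2]1=[CH:11][C@H:7]2[CH:8]=[C:1](c3ccccc3)[C@@H:3]1[C:9](=O)[O:6]2`, the methyl member; and `O=[C:9]1[O:6][C@@H:7]2[CH:8]=[C:1](c3ccccc3)[C@H:3]1[C:2](C(F)(F)F)=[CH:11]2`, the trifluoromethyl member. The variation sits directly next to C3, one of the two atoms that lose a bond, and two bonds away from C7. How do the four groups sort as drawn? In the methoxy member an oxygen is attached to C2; in the hydroxymethyl, methyl and trifluoromethyl members a carbon is. That carbon carries one oxygen and two hydrogens in the hydroxymethyl group, three hydrogens in the methyl group and three fluorines in the trifluoromethyl group.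

How high is each barrier, then? Barriers are counted from the minimum at the reactant end of the path; unless something else is named they are given in electronic energy, in the gas phase, at ωB97M-V/def2-TZVP//B3LYP-D3(BJ)/def2-SVP. As for the climb in each member, in rising order of the barrier in electronic energy above the minimum at the reactant end of the path at ωB97M-V/def2-TZVP//B3LYP-D3(BJ)/def2-SVP in the gas phase: the methoxy member, 16.2 kcal/mol, and the hydroxymethyl member, 16.4 kcal/mol, about the same; the methyl member, 17.5 kcal/mol; the trifluoromethyl member, 19.2 kcal/mol.

Which other quantity changes from member to member along with the barrier? Take the reaction energy to begin with. In the calculation, in rising order of the reaction energy in electronic energy between the minima at the two ends of the path at ωB97M-V/def2-TZVP//B3LYP-D3(BJ)/def2-SVP in the gas phase: the trifluoromethyl member, -47.7 kcal/mol, and the hydroxymethyl member, -47.5 kcal/mol, about the same; the methoxy member, -44.8 kcal/mol, and the methyl member, -44.8 kcal/mol, about the same.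

Does the reaction energy go along with the barrier here?

Among the four members, in two of the three pairs that differ in both, the lower barrier in electronic energy above the minimum at the reactant end of the path at ωB97M-V/def2-TZVP//B3LYP-D3(BJ)/def2-SVP in the gas phase goes with the higher reaction energy between the minima at the two ends of the path, in the other one with the lower: the two do not go one way together; in two further pairs the barrier differs though the reaction energy does not.

Now look at the transition state itself. By bond order is meant the Wiberg bond order in the IAO basis, at B3LYP-D3(BJ)/def2-SVP. The transition state is early in all four members.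

Which of the two breaking bonds has come further? C7-O6 is further along than C3-C9 at the transition state of the hydroxymethyl member. In figures, C3-C9 has made 21% of its change in bond order at the transition state of the hydroxymethyl member, and C7-O6 has made 48% of its change in bond order. With the methoxy group on C2, C3-C9 has made 20% of its change in bond order at the transition state of the methoxy member, and C7-O6 has made 50% of its change in bond order. Then, with the methyl group, C3-C9 has made 23% of its change in bond order at the transition state of the methyl member, and C7-O6 has made 50% of its change in bond order. With the trifluoromethyl group, C3-C9 has made 25% of its change in bond order at the transition state of the trifluoromethyl member, and C7-O6 has made 50% of its change in bond order.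

What are the distances at these saddle points? The optimised structures have lengths of 1.68 Å for C3-C9 and 1.93 Å for C7-O6 at the transition state of the hydroxymethyl member and lengths of 1.68 Å for C3-C9 and 1.95 Å for C7-O6 at the transition state of the methoxy member. The remaining two have lengths of 1.70 Å for C3-C9 and 1.95 Å for C7-O6 at the transition state of the methyl member and lengths of 1.72 Å for C3-C9 and 1.94 Å for C7-O6 at the transition state of the trifluoromethyl member.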